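What happens, bond by bond and at what cost in energy, in the step `CO[c:1]1[cH:6][cH:4]oc(=O)[cH:5]1.CO[C:2]#[C:9]C>>CO[C:1]1=[CH:6][C@@H:4]2OC(=O)[C@H:5]1[C:9](C)=[C:2]2OC`?

The pyrone `CO[c:1]1[cH:6][cH:4]oc(=O)[cH:5]1` has a six-membered ring that holds one oxygen atom. C4 stands next to the ring oxygen, C5 stands next to the ring carbonyl group, and C1, which bears a methoxy group, is bonded to both C5 and C6. In the alkyne `C[C:9]#[C:2]OC`, C2 bears a methoxy group and C9 bears a methyl group. Two bonds form, C5-C9 and C4-C2, and in the drawn product the ring oxygen and the carbonyl group form a bridge between C4 and C5. As drawn, from left to right, this step is a Diels-Alder reaction of a 2-pyrone with an alkyne.

From the structures alone the forecaster reasoned that the methoxy group on C1 would push electron density into C5 and leave C4 the more electrophilic terminus. The forecaster reasoned that the methoxy group on C2 would make C9 the electron-rich alkyne carbon and C2 the electron-poor one. The pairing of C5 with C9 and of C4 with C2 should then join carbons of like polarity, and the forecaster judged that neither bond would have a strong pull of its own. The forecaster expected C4-C2 to change before C5-C9. It reasoned that C4 would be the open terminus with the larger orbital coefficient and that C2 would accept a bond more willingly than C9. It argued that C5 would be hemmed in by its neighbours and that C9 would be burdened by its methyl group. The poor match should push the barrier up, and the forecaster reasoned that the loss of stabilization in the pyrone ring would add to the cost. The forecaster pictured a central transition state, and it expected a path in one stage with no intermediate.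

In what follows, energies are given in electronic energy at B3LYP-D3(BJ)/def2-SVP in the gas phase, unless something else is named, and a barrier is counted from the complex of the two partners. Also, by bond order is meant the Wiberg bond order in the IAO basis, by charge the IAO charge.

Where does the transition state lie? The transition state lies at 34% of the stretch of the path in which the bonds change. Look at C5-C9 and C4-C2 there: at 34% of the stretch of the path in which the bonds change the electronic energy at B3LYP-D3(BJ)/def2-SVP in the gas phase is 31.2 kcal/mol above the complex of the two partners, with C5-C9 at 2.56 Å (bond order 0.22), C4-C2 at 1.97 Å (0.44). For the height of this saddle point the calculation gives a 33.5 kcal/mol barrier in electronic energy above the complex of the two partners at ωB97M-V/def2-TZVP//B3LYP-D3(BJ)/def2-SVP in the gas phase. Beside it stands a 31.2 kcal/mol barrier in electronic energy above the complex of the two partners at B3LYP-D3(BJ)/def2-SVP in the gas phase. The blind forecast of 24.0 kcal/mol for the barrier in electronic energy above the complex of the two partners at B3LYP-D3(BJ)/def2-SVP in the gas phase lies 7.2 kcal/mol under the calculated value. On the position of the saddle point, the blind forecast that the transition state would be central does not hold: the two forming bonds have made 34% of their change in bond order at the transition state, on average: by that measure (under 40% early, over 60% late) it is early; where it lies on the way, in per cent of the stretch, is another measure.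

Do the two new bonds change together or one after the other? The blind forecast that C4-C2 would change before C5-C9 along the path holds: along the path C4-C2 changes before C5-C9. C4-C2 is half changed at 36% of the stretch of the path in which the bonds change, and C5-C9 is half changed at 56% of that stretch. Then the shape of the path: the blind forecast that the path would run in one stage holds: the path runs in one stage.

Next, C5-C9 and C4-C2 come back into view: at 98% of the stretch of the path in which the bonds change the electronic energy at B3LYP-D3(BJ)/def2-SVP in the gas phase is 10.2 kcal/mol below the complex of the two partners, with C5-C9 at 1.70 Å (bond order 0.87), C4-C2 at 1.54 Å (0.94). At 98% of that stretch the path is not yet at its end: the energy there lies 16.3 kcal/mol above the minimum at the product end of the path. The calculation gives a -26.5 kcal/mol reaction energy in electronic energy between the minima at the two ends of the path at B3LYP-D3(BJ)/def2-SVP in the gas phase.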